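`[Rh+:4]<-1<-2<-3<-4(<-[c]5(C)[c]1([c]4([c]2([c-]53C)C)C)C)([O:1]C(C)=[O:3])[N:2](C(c1oc(C)c(CSCc2oc(c(C(O)=O)c2)C)[cH:5]1)=O)OC`

On both sides of the step, Rh4 keeps the ring with its methyl groups, N2 of the methoxy amide and O1 of the acetate, and the furan keeps its thioether arm with the remote acid. The step runs as drawn here:

`[Rh+:4]<-1<-2<-3<-4(<-[c]5(C)[c]1([c]4([c]2([c-]53C)C)C)C)([O:1]C(C)=[O:3])[N:2](C(c1oc(C)c(CSCc2oc(c(C(O)=O)c2)C)[cH:5]1)=O)OC>>[Rh+:4]<-1<-2<-3<-45(<-[c]6(C)[c]1(C)[c-]4(C)[c]3([c]26C)C)(<-[O:1]=C([OH:3])C)[N:2](C(=O)c1[c:5]5c(CSCc2cc(c(C)o2)C(O)=O)c(C)o1)OC`

What happens here is a carbon-hydrogen cleavage at rhodium in which a bound carboxylate takes the hydrogen. As drawn, Rh4-C5 and H5-O3 form, and C5-H5 breaks. OrbMol v2 (a neural network potential) supplied both energies and geometries. The ligands of Rh4 at the start include pentamethylcyclopentadienyl and acetate. The charges drawn on the metal and on its ring cancel, and the complex is neutral. C5 is a furan carbon lying between the carbon that carries the amide and the carbon that carries the methylene group of the thioether arm. Forming Rh4-C5 closes a ring through N2, the amide carbon and the furan.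

The forecaster, given a note on the starting form, the drawing and the kind of step but no number, began from a neutral half-sandwich, which it mistook for saturated though the metal as drawn has a vacant site, and judged that no site needed to open, as the acetate stayed on rhodium through O1 while O3 swung toward H5. It pictured the furan rotating about its bond to the amide carbonyl to bring C5 toward the metal, closing a ring through N2. It reasoned that the methyl groups enriched the metal and helped it hold the incoming carbon, though they added crowding, and that a fairly nucleophilic C5 with a reasonably acidic hydrogen favoured a concerted, cyclic transfer. Against this it set the sidechain beside C5, whose sulfur-bearing methylene group resisted lying in plane with the amide and pressed toward the ring on rhodium, while the methoxy group on N2 added a little further strain. It gave the remote acid and thioether a role only through folding, and supposed that any stabilising contact in the starting form would raise the barrier slightly. In the gas phase it saw the charge separation at the transition state left uncompensated, and it therefore settled on a moderate barrier. It pictured a fairly central saddle point, slightly late in proton transfer, with Rh4-C5 nearly formed but still long and C5-H5 clearly stretched.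

OrbMol v2 imitates ωB97M-V/def2-TZVPD; a small network taught at this level on similar steps corrected the electronic energies. The barrier is counted from the form with a free carboxylate arm, not from the chelate. Gas-phase electronic energy is meant, counted from the starting minimum. The computation yields a climb of 14.0 kcal/mol to the saddle point. The barrier belongs to one starting conformer. The guess of 19.0 kcal/mol for the barrier was 5.0 kcal/mol too high. The end minus the start comes to -0.5 kcal/mol, and the two count as level. Zero-point energy is left out of the electronic energies, while a hydrogen moves in this step.

Rh4-C5 moves from 2.87 Å through 2.21 Å at the saddle to 2.07 Å. The guess for Rh4-C5 in the transition state, 2.26 Å, came out 0.05 Å too long. C5-H5 runs from 1.09 Å at the start to 1.35 Å at the transition state. The guess for C5-H5 at the saddle, 1.34 Å, proved 0.01 Å too short. H5-O3 runs from 1.32 Å at the saddle to 0.99 Å at the end. At the transition state the angle C5-H5-O3 comes to 162°. At the transition state Rh4-O1 reads 2.15 Å; it is 2.07 Å at the start and 2.21 Å at the end. At the transition state Rh4-N2 comes to 2.03 Å; it is 2.02 Å at the start and 2.05 Å at the end. The angle O1-Rh4-C5 measures 92° at the saddle point. The angle N2-Rh4-C5 goes from 79° at the transition state to 78° at the end.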